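Let me start with what is drawn. One partner is `[CH2:3]=[NH+:8][CH2-:6]`. It is a chain of three heavy atoms with N8 in the middle. C3 is doubly bonded to N8. N8 carries one hydrogen and the formal positive charge. C6 sits on the other side of N8 and carries the formal negative charge. C3 and C6 each hold two hydrogens and nothing else besides N8. The other partner is `CC(C)O[CH:7]=[CH2:9]`. Its double bond joins C7 and C9. C7 bears the isopropoxy group through oxygen. C9 is a plain methylene end.

Now I write the whole step: `[CH2:3]=[NH+:8][CH2-:6].CC(C)O[CH:7]=[CH2:9]>>CC(C)O[C@@H:7]1[CH2:6][NH:8][CH2:3][CH2:9]1`.

The step drawn here, read from left to right, is a 1,3-dipolar cycloaddition of an azomethine ylide to an alkene.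

I read the right side. C3 is now joined to C9. C6 is now joined to C7. Those are the two bonds that form. Each of them joins one end of one partner to one end of the other. A ring closes, so I count it: C7, C6, N8, C3, C9. That ring has five atoms. C3-N8 drops to a single bond. C9-C7 drops to a single bond. N8 keeps its hydrogen and ends up neutral. The isopropoxy group stays on C7. C7 now carries oxygen, hydrogen, C6 and C9, and the drawing marks it as a stereocentre. No atom leaves either partner. The path I follow is the endo one.

Before any number, I fix my terms. Unless something else is named, an energy here is an electronic energy at B3LYP-D3(BJ)/def2-SVP in the gas phase and a barrier is counted from the complex of the two partners. The charges are IAO charges and the bond orders are of Wiberg's kind, in the IAO basis.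

Now I follow the path from the reactant end. Where does the transition state lie? The transition state comes at 42% of the stretch of the path in which the bonds change. C3-C9 and C6-C7 are the two distances I read there. Once 42% of the stretch of the path in which the bonds change lies behind, the electronic energy at B3LYP-D3(BJ)/def2-SVP in the gas phase has come to 11.3 kcal/mol above the complex of the two partners; C3-C9 measures 2.42 Å (bond order 0.28), C6-C7 measures 2.45 Å (0.27).

How high is the barrier? The calculation gives a barrier of 11.3 kcal/mol above the complex of the two partners, in electronic energy at B3LYP-D3(BJ)/def2-SVP in the gas phase. Beside it stands a barrier of 9.6 kcal/mol above the complex of the two partners, in electronic energy at ωB97M-V/def2-TZVP//B3LYP-D3(BJ)/def2-SVP in the gas phase.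

Is this transition state early or late? Early or late is judged here by the bond orders: on average the two forming bonds have come 28% of their way at the transition state (early under 40%, late over 60%), which makes it early; the place on the way, in per cent of the stretch, is a second measure. Along the path the bonds change in one stage.

I pick a second point, on the product side of the transition state. C3-C9 and C6-C7 are again the bonds to read. Once 96% of the stretch of the path in which the bonds change lies behind, the electronic energy at B3LYP-D3(BJ)/def2-SVP in the gas phase has come to 39.8 kcal/mol below the complex of the two partners; C3-C9 measures 1.71 Å (bond order 0.93), C6-C7 measures 1.76 Å (0.88). At 96% of that stretch the path is not yet at its end: the energy there lies 13.0 kcal/mol above the minimum at the product end of the path. The step has a reaction energy that comes to -52.8 kcal/mol between the minima at the two ends of the path, in electronic energy at B3LYP-D3(BJ)/def2-SVP in the gas phase. On the same geometries the more reliable ωB97M-V/def2-TZVP gives this step a reaction energy of -63.6 kcal/mol.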